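Two bonds are at stake in `c1c(-c2coc3[n:6]cc(-c4cnn(C)c4)cc32)cccc1C#N.C(=C)[CH2:8][Br:5]>>n1(C)ncc(c1)-c1c[n+:6]([CH2:8]C=C)c2occ(-c3cc(ccc3)C#N)c2c1.[Br-:5]`: N6-C8 forms and C8-Br5 breaks.

The change drawn is a halide displacement at carbon by a pyridine-type ring nitrogen.

In the substrate, N6 is the nitrogen of the six-membered ring in the fused bicycle, and it carries no formal charge. In the allyl bromide, C8 is the methylene carbon that bears Br5. The two reactants are neutral. The products are a cation with the formal positive charge on N6, which now bears the allyl group, and a bromide anion.

How high is the barrier of this step? Here, values are gas-phase electronic energy, measured from the isolated molecules, unless noted. Behind geometries and energies stands the neural network potential OrbMol v2. For the step in this convention the computation gives a 30.5 kcal/mol barrier above the isolated molecules, in electronic energy. The path was traced from one initial conformer.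

What becomes of that number when bare electronic energy gives way to free energy? The treatment of low modes after Grimme gives each vibration an entropy between that of a harmonic oscillator and that of a free rotor, nearer the rotor the softer the vibration, while zero-point energy and enthalpy stay harmonic. On the scale of free energy (298 K and 1 atm, low modes after Grimme), the barrier from the separated molecules stands 13.8 kcal/mol higher than in electronic energy. The step then faces a 44.3 kcal/mol barrier above the separate molecules, in free energy.

From where is the barrier counted? The saddle point stays the same picture, and two zeros can stand beneath it: the two molecules apart, or the two molecules held as a pair. Counting from the two partners' complex instead of the isolated molecules puts 5.7 kcal/mol on the electronic barrier. The pair as zero gives a 36.2 kcal/mol barrier above the complex of both partners, in electronic energy. Beside it stands a 37.4 kcal/mol barrier above the complex of the two partners, in free energy. The potential imitates ωB97M-V/def2-TZVPD.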